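`[H]/N=[C:3]1\C[C:4]1(C)[CH:7]=[C:9]=N`

Let us start with the bonds. C3-C9 forms and C3-C4 breaks; those are the two events that redraw the skeleton. We write the reactant as `[H]/N=[C:3]1\C[C:4]1(C)[CH:7]=[C:9]=N` and the product as `[H]/N=[C:9]1/[CH:7]=[C:4](C)C/[C:3]1=N\[H]`, and we read them side by side.

In the reactant, C3 carries an imine nitrogen and belongs to a three-membered ring, joined to C4 directly and through a methylene carbon. C4 also bears the methyl group and the side chain that begins at C7 and continues to C9, whose other neighbour is a terminal nitrogen. In the product, C3 has let go of C4 and holds C9, so the small ring is gone and a five-membered ring stands in its place, with two imine carbons next to each other. Within the chain, C4-C7 rises to a double bond, and C9-C7 drops to a single bond.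

At the saddle point the reacting atoms C3, C4, C7 and C9 form a ring of four atoms. All structures we discuss, the saddle point and the minima on both sides of it, were optimised at B3LYP-D3(BJ)/def2-SVP; each further level is a single point on those geometries.

What do we want to know? How high is the barrier for this shift of C3 along the chain, how much energy is released between the two minima, and how far do the numbers differ once we change the level?

A convention before any energy goes on the board: unless something else is named, an energy here is an electronic energy at B3LYP-D3(BJ)/def2-SVP in the gas phase, and a barrier is counted from the minimum at the reactant end of the path.

For the climb, the optimised structures yield a barrier in electronic energy above the minimum at the reactant end of the path at B3LYP-D3(BJ)/def2-SVP in the gas phase that comes to 43.4 kcal/mol. Across the whole step we find a reaction energy of -52.2 kcal/mol in electronic energy between the minima at the two ends of the path at B3LYP-D3(BJ)/def2-SVP in the gas phase.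

Now we turn to the next name on our board. The single points deliver a barrier in electronic energy above the minimum at the reactant end of the path at B3LYP/def2-SVP//B3LYP-D3(BJ)/def2-SVP in the gas phase that comes to 44.1 kcal/mol. Set against the geometry's own level, going from B3LYP-D3(BJ)/def2-SVP to B3LYP/def2-SVP//B3LYP-D3(BJ)/def2-SVP, in electronic energy in the gas phase, moves the barrier, counted from the minimum at the reactant end of the path, by 0.7 kcal/mol, which counts as about the same. The reaction energy here appears as a reaction energy of -51.2 kcal/mol in electronic energy between the minima at the two ends of the path at B3LYP/def2-SVP//B3LYP-D3(BJ)/def2-SVP in the gas phase.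

Two names are still waiting on the board, and we take them one by one. We write down a barrier in electronic energy above the minimum at the reactant end of the path at M06-2X/def2-TZVP//B3LYP-D3(BJ)/def2-SVP in the gas phase that comes to 47.4 kcal/mol. As for the shift, going from B3LYP-D3(BJ)/def2-SVP to M06-2X/def2-TZVP//B3LYP-D3(BJ)/def2-SVP, in electronic energy in the gas phase, raises the barrier, counted from the minimum at the reactant end of the path, by 3.9 kcal/mol. Between the minima this calculation has a reaction energy of -47.8 kcal/mol in electronic energy between the minima at the two ends of the path at M06-2X/def2-TZVP//B3LYP-D3(BJ)/def2-SVP in the gas phase.

One level remains. Its single points return a barrier in electronic energy above the minimum at the reactant end of the path at ωB97M-V/def2-TZVP//B3LYP-D3(BJ)/def2-SVP in the gas phase that comes to 46.5 kcal/mol, and beside it stands a reaction energy of -50.8 kcal/mol in electronic energy between the minima at the two ends of the path at ωB97M-V/def2-TZVP//B3LYP-D3(BJ)/def2-SVP in the gas phase. For the comparison with our starting level, going from B3LYP-D3(BJ)/def2-SVP to ωB97M-V/def2-TZVP//B3LYP-D3(BJ)/def2-SVP, in electronic energy in the gas phase, raises the barrier, counted from the minimum at the reactant end of the path, by 3.1 kcal/mol.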